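`C/[C:1](=[CH:6]/O)[NH:3][CH2:8][CH2:5]C`

Ring first: at the saddle point the reacting atoms C6, C1, N3, C8 and C5 form a ring of five atoms. Notes for later, the step as drawn: `C/[C:1](=[CH:6]/O)[NH:3][CH2:8][CH2:5]C>>C/[C:1]([C@H:6](O)[CH2:5]C)=[NH+:3]/[CH2-:8]`. In this step a carbon-carbon bond forms, a carbon-carbon bond breaks, a carbon-nitrogen single bond becomes a double bond and a carbon-carbon double bond becomes a single bond; the steps of its class, steps that start from one molecule, taken from a public data set and computed anew, all share this pattern of bonds between the same elements. In the steps of one class the same bonds change and the same ones share an atom; the members have at most 9 non-hydrogen atoms. The reactant is one open-chain molecule, an enol and an enamine on the same carbon-carbon double bond. C1 carries a methyl group and N3, and it is double-bonded to C6. C6 carries a hydroxyl group and one hydrogen. N3 carries one hydrogen and a propyl chain: C8 is the chain's carbon on nitrogen, C5 is its middle carbon, and a methyl group ends it on C5. In the step, C8-C5 breaks and the new bond C5-C6 forms. C1-C6 drops to a single bond, and N3-C1 rises to a double bond. The product is an isomer of the reactant, neutral overall, with formal charges on two neighbouring atoms. C6 is now a stereocentre bearing the hydroxyl group, one hydrogen, C1 and an ethyl group made of C5 and its methyl. N3 bears a formal plus charge and one hydrogen, and C8 is a methylene end with a formal minus charge. In this class one molecule passes through the saddle point; its barriers here are measured from the minimum at the reactant end of the path, at B3LYP-D3(BJ)/def2-SVP, gas phase, on that level's own geometries and harmonic frequencies. The zero-point energy is the vibrational energy left at absolute zero; the saddle point's share less the starting point's is added to the electronic barrier. The electronic barrier of this step, 83.2 kcal/mol, becomes 79.9 kcal/mol with zero-point energy: the correction amounts to -3.3 kcal/mol. Counted over 36 of the class's steps, the correction has a median of -2.8 kcal/mol; the middle four fifths reach from -3.6 kcal/mol to -1.4 kcal/mol; the step told here lies inside that range. Taking 2.8 kcal/mol off the electronic barrier of each of these steps gave the one with zero-point energy to within 1.4 kcal/mol in at least four cases in five: the margin to keep. 83.2 kcal/mol less 2.8 kcal/mol leaves 80.4 kcal/mol; computed: 79.9 kcal/mol; the gap, 0.5 kcal/mol, lies inside the margin.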